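The forecaster thought first that two things would happen at once in `[H]/N=C([C:8](O)([OH:2])[CH3:3])\[C:7](C)=[N:5]\[H]`: a methyl shift and a proton hand-over. What the drawn structures show is plain enough. In the reactant C8 carries two hydroxyl groups and the methyl carbon C3, and O2 bears H2. C7 is doubly bonded to N5 and has a methyl group of its own. In the product `[H]/N=C(/[C:8](O)=[O:2])[C:7](C)([NH2:5])[CH3:3]` the methyl carbon C3 sits on C7, and the former H2 sits on N5. Between the two pictures C8-C3 breaks and O2-H2 breaks, while C3-C7 forms and N5-H2 forms. C7-N5 drops to a single bond, and C8-O2 rises to a double bond. The reacting atoms form a ring of six atoms at the saddle point.

The forecaster reasoned that the proton hand-over would run through a comfortable six-membered arrangement. It reasoned that this part should cost little, so the proton was expected to sit about evenly between its two partners. The methyl shift was expected to be the expensive part. The forecaster argued that an alkyl group shifting over a three-carbon span would need a bridged arrangement with both partial carbon-carbon bonds stretched. It reasoned that a methyl group would have no lone pair and no pi system to steady such a bridge. The forecaster pictured the migrating methyl as placed almost symmetrically between the carbon it leaves and the carbon it joins. With the proton shared and the methyl bridging, the forecaster concluded that the transition state should be central.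

Now the geometry. The calculation gives lengths of 2.14 Å for C8-C3 and 1.57 Å for O2-H2 and 2.72 Å for C3-C7 and 1.07 Å for N5-H2 at the transition state. For what follows, by bond order is meant the Wiberg bond order in the IAO basis, by charge the IAO charge, at B3LYP-D3(BJ)/def2-SVP on the data set's geometries. On the proton: O2-H2 has made 80% of its change in bond order at the transition state, and N5-H2 has made 77% of its change in bond order. On the methyl group: C8-C3 has made 63% of its change in bond order, and C3-C7 has made 11% of its change in bond order. The two bonds that form can be set side by side: the bond order of C3-C7 at the transition state, 0.11, is smaller than that of N5-H2, 0.71. The methyl carbon itself is given a charge of -0.54 e on C3 at the transition state, next to a charge of 0.47 e on C8 and a charge of 0.23 e on C7. For the four bonds as a group, on average the four forming and breaking bonds stand at 58% of their change in bond order.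

Next the question of how high the saddle point stands. As a convention, energies are given in electronic energy at B3LYP-D3/TZVP in the gas phase, unless something else is named, and a barrier is counted from the reactant as the data set optimised it on its own. The energies are the RGD1 data set's own, at B3LYP-D3/TZVP; the set assigned the saddle point to this reaction with a trained classifier and reports no path followed from it at a DFT level; bond orders and charges are ours, at B3LYP-D3(BJ)/def2-SVP on the data set's geometries. The data set lists this step in the opposite direction: the side told here as the reactant is the one that it lists as the product, and the barrier told here is counted from the data set's own energies of the saddle point and of that side. The calculation gives a 51.2 kcal/mol barrier in electronic energy at B3LYP-D3/TZVP in the gas phase (above the reactant as the data set optimised it on its own). For the change from reactant to product it gives a reaction energy of -15.0 kcal/mol in electronic energy at B3LYP-D3/TZVP in the gas phase (between the molecules of the two sides, each as the data set optimised it on its own). For the way back it gives a reverse barrier in electronic energy at B3LYP-D3/TZVP in the gas phase (above the product as the data set optimised it on its own) that comes to 66.1 kcal/mol.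

That leaves the verdicts, item by item. On the proton's old bond: the blind forecast of 1.25 Å for O2-H2 at the transition state came out 0.32 Å too short. On the new carbon-carbon bond: the forecast of 2.15 Å for C3-C7 came out 0.57 Å too short. On the height of the saddle point: the blind forecast of 48.0 kcal/mol for the barrier in electronic energy at B3LYP-D3/TZVP in the gas phase (above the reactant as the data set optimised it on its own) came out 3.2 kcal/mol too low. On the look of the saddle point: the blind forecast that the transition state would be central holds: the transition state is central.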